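Which bonds form and which break? `C[C:9](=O)[OH:1].C/[CH:10]=[CH:3]/N>>C[C:9](=O)[CH:10](C)[CH:3](N)[OH:1]` The first reaction takes two molecules in and lets one out. What has to be known about each partner? One is acetic acid, `C[C:9](=O)[OH:1]`: a methyl group on the carbonyl carbon C9, which also carries the hydroxyl oxygen O1. The other is an enamine, `C/[CH:10]=[CH:3]/N`: a primary amino group on C3, a double bond from C3 to C10, and a methyl group on C10, with the amino and methyl groups drawn on opposite sides of the double bond. Now the bonds. C9-C10 forms and ties the acetyl carbon to the methyl-bearing end of the alkene. O1-C3 forms and puts the hydroxyl oxygen on the carbon that bears the amino group. C9-O1 breaks, and the acid gives up its hydroxyl group. C3-C10 drops to a single bond. Where does the hydroxyl hydrogen go? Nowhere: it is drawn on O1 at the start and on O1 at the end, and the hydroxyl group moves as a whole from C9 to C3. The reacting atoms C9, O1, C3 and C10 form a ring of four at the transition state. What is there at the end that was absent at the start? The product `C[C:9](=O)[CH:10](C)[CH:3](N)[OH:1]` is a methyl ketone whose carbonyl carbon C9 now sits on C10, and C3 carries an amino group and a hydroxyl group side by side. The carboxylic acid and the alkene are gone: it is an addition across the double bond.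

And where only one molecule goes in? `C[C@H]1CN1[CH2:6][C:4]#[N:2]>>C[C@H]1CN1[CH2:6][N+:2]#[C-:4]` The second reaction starts from a nitrile, `C[C@H]1CN1[CH2:6][C:4]#[N:2]`. Its frame is an aziridine, a ring of three atoms made of one nitrogen and two carbons, with a methyl group on one ring carbon. The ring nitrogen bears the methylene carbon C6, and C6 bears the cyano group, carbon C4 triply bonded to nitrogen N2. C6-C4 breaks and C6-N2 forms. The cyano group stays whole and is drawn with its triple bond on both sides of the arrow; what changes is the atom through which it holds on to C6. In the product `C[C@H]1CN1[CH2:6][N+:2]#[C-:4]` that atom is N2, which now has a formal positive charge, and C4 is the free terminus with a formal negative charge: an isocyanide. The aziridine ring, its methyl group and the two hydrogens on C6 are carried through untouched. It is a rearrangement.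

Where are the two alike, read off the drawings? In each, a carbon atom lets go of one neighbour while new bonding takes its place, no fragment is expelled, and every hydrogen keeps the atom it started on. Each contains nitrogen, and each has a methyl group that looks on. Where do they part? The first reaction has oxygen among its reacting atoms and an amino nitrogen that takes no part; the second reaction has no oxygen at all and puts a nitrogen among the reacting atoms. The first reaction forms two bonds, breaks one and spends a double bond; the second reaction forms one, breaks one and keeps its triple bond. Formal charges appear in the second reaction's product alone. The first reaction's acid and enamine end as one chain; the second reaction's nitrile is one molecule on both sides of the arrow.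

Which of these points has to be fixed before any energy is read? In the calculation, the first reaction starts from two molecules, the second reaction from one; in neither is a hydrogen among the atoms whose bonds form or break.

The level is ωB97M-V/def2-TZVP on geometries from B3LYP-D3(BJ)/def2-SVP in the gas phase throughout; the first reaction's barriers are counted from the separated molecules, the second's from the minimum at the reactant end of the path. Zero-point and thermal terms come from a frequency calculation at B3LYP-D3(BJ)/def2-SVP, at 298.15 K. From electronic energy to free energy, the first reaction's barrier in kcal/mol reads 40.9 (electronic energy), 42.0 (zero-point energy added), 41.1 (enthalpy), 55.3 (free energy, harmonic, 1 atm), 53.4 (free energy, low modes after Grimme, 1 M). For the second reaction, in kcal/mol: 55.9 in electronic energy, 54.0 with zero-point energy, 54.0 as an enthalpy, 54.0 as a free energy (harmonic, 1 atm), 54.0 as a free energy (low modes after Grimme, 1 M). At 298.15 K a move of the standard state from 1 atm to 1 M takes 1.9 kcal/mol (RT ln 24.46) off a free-energy barrier where two molecules become one saddle point, as in the first reaction; where one species goes in, as in the second reaction, it changes nothing. Apart from the standard state, the last step moves the first reaction's barrier by about 0.0 and the second's by about -0.1 kcal/mol: the low modes' treatment after Grimme.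

How does each stand among reactions of its own kind? For the acid and the enamine that join into one chain, the calculation finds that +14.2 kcal/mol is the first reaction's step from enthalpy to free energy; the 346 reactions from two molecules, with no hydrogen among the atoms whose bonds form or break, whose changing bonds close a ring of four, have a median of +13.6, with the first tenth at +12.3 and the last at +14.9 kcal/mol: it lies between the two tenths. For the nitrile that ends as an isocyanide, among the 9,126 reactions from one molecule the step from enthalpy to free energy has a median of +0.4 and its first and last tenth at -0.7 and +1.7 kcal/mol: the second reaction's, 0.0 kcal/mol, lies between these two tenths. Set the addition beside the rearrangement: from enthalpy to free energy (harmonic, 1 atm) the first reaction's barrier shifts by +14.2 and the second reaction's by 0.0 kcal/mol; 14.2 kcal/mol lies between the two steps, and the higher one is the first reaction's. Two molecules become one structure where C9-C10 and O1-C3 form. The first reaction: translation +10.7, rotation +5.8, vibrations -2.3 kcal/mol: together the step of +14.2 kcal/mol from enthalpy to free energy (harmonic, 1 atm). One molecule stays one molecule while C6-C4 breaks and C6-N2 forms. Of the second reaction's step of 0.0 kcal/mol from enthalpy to free energy (harmonic, 1 atm), translation gives 0.0, rotation +0.1, the vibrations -0.1 kcal/mol. With the acid and the enamine on one hand and the nitrile on the other, translation and rotation, the motion of whole molecules, move the first reaction's barrier by +16.5 and the second reaction's by +0.1 kcal/mol: in the first reaction the vibrations give back a part of what the lost motion costs. As in 100 of 100 pairs of this kind, the reaction from two molecules has the higher step from enthalpy to free energy. Two molecules that move and turn freely become one structure at the saddle point; motions of whole molecules become vibrations, entropy is lost, and at 298.15 K that loss raises the free-energy barrier. For the addition and the rearrangement as computed, in electronic energy the second reaction's barrier is the higher by 15.0 kcal/mol; in free energy (low modes after Grimme, 1 M) the two lie within 1.0 kcal/mol of each other: the gap has closed to within that mark.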